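Notes to self, starting at the reactant end, where every bond is still as drawn. The two partners are `CC(=O)[C:4](C)=[N+:7]=[N-:5]` and `FC(F)(F)[C:3]#[CH:2]`. In the diazo compound, C4 carries a methyl group and an acetyl group and is drawn with a double bond to N7; N7 has the formal positive charge and the terminal N5 the negative one. In the alkyne, C3 carries the trifluoromethyl group and C2 is the end with the hydrogen. The product is `CC(=O)[C@:4]1(C)[N:7]=[N:5][C:3](C(F)(F)F)=[CH:2]1`, a ring of five atoms as drawn: C4, N7, N5, C3, C2.

Bookkeeping from the drawings. Two bonds form, C4-C2 and N5-C3. C4-N7 drops to a single bond. The triple bond C2-C3 ends as the ring's double bond. C4 ends up with four different neighbours, so it becomes a stereocentre. At the saddle point the reacting atoms form a ring of five atoms, and the acetyl carbonyl group is s-trans to the reacting C4-N7 double bond.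

Questions to carry along the path. Where in the stretch of bond changes does the transition state lie? How long are the two new bonds there, and what are their bond orders? Do the bond changes come in one stage or in several? How high is the barrier?

Conventions, so that I do not mix things up when I reread this: bond orders are Wiberg bond orders in the IAO basis, and the level is B3LYP-D3(BJ)/def2-SVP in the gas phase and the energies are given in electronic energy, unless something else is named; a barrier is counted from the complex of the two partners.

On the number of stages, along the path the bonds change in one stage. For the location of the top, the transition state lies at 34% of the stretch of the path in which the bonds change, and judged by how far the bond changes have come, the transition state is early.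

Now the top itself. The things to look at are the two gaps that must close, between C4 and C2 and between N5 and C3, each with its bond order. As the calculation has it, 34% into the stretch of the path in which the bonds change, the electronic energy at B3LYP-D3(BJ)/def2-SVP in the gas phase stands at 17.3 kcal/mol above the complex of the two partners; C4-C2 is 2.21 Å long (bond order 0.31), N5-C3 is 2.28 Å long (0.26).

For each new bond there is also a midpoint of its own change. C4-C2 reaches half of its change at 47% of the stretch of the path in which the bonds change. N5-C3 reaches half of its change at 57% of that stretch.

Next, a point on the product side of the top. Same two contacts again, plus where the energy stands relative to the complex. There, 76% into the stretch of the path in which the bonds change, the electronic energy at B3LYP-D3(BJ)/def2-SVP in the gas phase stands at 11.0 kcal/mol below the complex of the two partners; C4-C2 is 1.69 Å long (bond order 0.87), N5-C3 is 1.84 Å long (0.77).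

Last question, the height of the climb. The path's own top corresponds to a barrier of 17.3 kcal/mol in electronic energy above the complex of the two partners at B3LYP-D3(BJ)/def2-SVP in the gas phase. On the same geometries, the second level gives a barrier of 18.0 kcal/mol in electronic energy above the complex of the two partners at ωB97M-V/def2-TZVP//B3LYP-D3(BJ)/def2-SVP in the gas phase.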